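The groups on and next to the reacting atoms can be read from the reaction as drawn, `C[C:9](C[N:4](O)[C:6](N)=O)=[O:7]>>C[C@:9]1([O:7][C:6](N)=O)C[N:4]1O`. What is called its class here: steps of two public data sets, computed anew, whose bonds form, break and change in order between the same elements and in the same pattern as this one's. The reactant `C[C:9](=[O:7])C[N:4](O)[C:6](N)=O` is an open-chain molecule built on a urea unit. One nitrogen of that unit, N4, bears three groups: a hydroxyl group, the urea carbon C6, and a methylene group. The other nitrogen of the urea unit is a plain amino group on C6, which also carries a carbonyl oxygen. The methylene group on N4 leads straight to C9, the carbon of a ketone. Besides that methylene group, C9 bears a methyl group and a double bond to O7. N4 and C9 are therefore separated by one carbon atom, while O7 and C6 stand at the two ends of a chain that runs through C9, the methylene carbon and N4. Neither side of the reaction carries a formal charge. Two bonds form in this step, N4-C9 and C6-O7, and one bond breaks, N4-C6. In the same step, C9-O7 drops to a single bond. No bond to hydrogen appears among these changes. At the saddle point the reacting atoms N4, C6, O7 and C9 form a ring of four atoms. The product `C[C@:9]1([O:7][C:6](N)=O)C[N:4]1O` contains a new three-membered ring made up of N4, C9 and the methylene carbon, with the hydroxyl group still on N4. C9 now bears the methyl group and O7, and O7 links it to C6 as the single-bonded oxygen of a carbamate, drawn with one configuration at C9. Counted from the minimum at the reactant end of the path: electronic energies, gas phase, geometries from B3LYP-D3(BJ)/def2-SVP throughout. At B3LYP/def2-SVP this step's barrier is 64.0 kcal/mol, at B3LYP-D3(BJ)/def2-SVP 64.2 kcal/mol: a move by +0.2 kcal/mol. In its class, 96 steps computed alike, the same change comes to -0.3 kcal/mol in the median and to between -1.0 kcal/mol and +0.2 kcal/mol in eight of ten: this step lies at the upper edge of that span. Between B3LYP/def2-SVP and B3LYP-D3(BJ)/def2-SVP the class's median move is small, -0.3 kcal/mol: on a next step of this class computed alike it is the allowance that counts: 0.7 kcal/mol around the barrier at B3LYP/def2-SVP with the median added, as in eight of ten or more of these steps. For this step too the sum came within the allowance: 63.7 kcal/mol, 0.5 kcal/mol from its barrier at B3LYP-D3(BJ)/def2-SVP; with nothing added the two barriers lie 0.2 kcal/mol apart; this step is itself among the 96 steps counted.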